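Look at the drawing and at what sits on the reacting atoms: `Cl[C:10]([CH:5]=[C:1]=[O:8])=[O:7].C[Si](C)(C)[C:2]#[CH:6]>>C[Si](C)(C)[c:2]1[c:1](=[O:8])[cH:5][c:10](Cl)[o:7][cH:6]1`. In the first partner, C10 carries the chlorine and is double-bonded to O7. C5 joins C10 to the ketene carbon C1, which is double-bonded to O8. On the alkyne, C2 bears the trimethylsilyl group and C6 bears a hydrogen. Two bonds form, C1-C2 and O7-C6. The product as drawn has a six-membered ring with one oxygen in it, and you will find the silyl group still on C2 and the chlorine still on C10. As drawn, from left to right, this step is a [4+2] cycloaddition of an alpha-oxoketene with an alkyne to a 4H-pyran-4-one.

What would you expect from these structures? The forecaster reasoned that C1 should be strongly electrophilic because the acyl chloride would pull density away from it. It reasoned that C2 should be the more nucleophilic end of the alkyne and that attack on C1 would leave positive character at C6. The forecaster judged that O7 would be a weak nucleophile and that C6 would stay poorly electrophilic until C1-C2 had largely formed. The forecaster expected C1-C2 to change before O7-C6. It reasoned that the path would run in two stages, with the carbon-carbon bond and the charge first and the closure at oxygen second. The forecaster reasoned that the barrier should carry the cost of bending the linear alkyne and the ketene, since the alkyne would be a poor two-atom partner. The forecaster concluded that the transition state would be early, since only one of the two bonds should be appreciably advanced.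

Now follow the path. The level is B3LYP-D3(BJ)/def2-SVP in the gas phase and the energies are given in electronic energy, unless something else is named; a barrier is counted from the complex of the two partners. The bond orders are of Wiberg's kind, in the IAO basis. Keep your eye on C1-C2 and O7-C6. At 26% of the stretch of the path in which the bonds change the electronic energy at B3LYP-D3(BJ)/def2-SVP in the gas phase is 16.8 kcal/mol above the complex of the two partners, with O7-C6 at 2.37 Å (bond order 0.08), C1-C2 at 2.13 Å (0.27).

Where does the transition state lie? The transition state lies at 35% of the stretch of the path in which the bonds change.

How high is it? For this saddle you get a 23.6 kcal/mol barrier in electronic energy above the complex of the two partners at ωB97M-V/def2-TZVP//B3LYP-D3(BJ)/def2-SVP in the gas phase. Beside it stands a 17.6 kcal/mol barrier in electronic energy above the complex of the two partners at B3LYP-D3(BJ)/def2-SVP in the gas phase. The blind forecast of 22.0 kcal/mol for the barrier in electronic energy above the complex of the two partners at B3LYP-D3(BJ)/def2-SVP in the gas phase was 4.4 kcal/mol too high.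

How far have the bonds come there? The blind forecast that the transition state would be early holds: judged by how far the bond changes have come at the transition state, 25% on average (under 40% early, over 60% late), the transition state is early; the per cent of the stretch says where it lies on the way, which is another measure.

Do the two bonds change together or one after the other? The blind forecast that C1-C2 would change before O7-C6 along the path holds: along the path O7-C6 lags behind C1-C2. C1-C2 reaches half of its change at 42% of the stretch of the path in which the bonds change, and O7-C6 reaches half of its change at 69% of that stretch.

Now the shape of the path. The blind forecast that the path would run in two stages does not hold: the path runs in one stage.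

Look again at O7-C6 and C1-C2. At 99% of the stretch of the path in which the bonds change the electronic energy at B3LYP-D3(BJ)/def2-SVP in the gas phase is 21.9 kcal/mol below the complex of the two partners, with O7-C6 at 1.48 Å (bond order 0.96), C1-C2 at 1.50 Å (1.02). The point at 99% of that stretch is not the path's end: its energy stands 21.2 kcal/mol above the minimum at the product end of the path. The calculation gives a -43.1 kcal/mol reaction energy in electronic energy between the minima at the two ends of the path at B3LYP-D3(BJ)/def2-SVP in the gas phase.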